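Groups at the reacting atoms, read straight off the drawing: `[CH2:6]=[O+:1][O-:2].C[N:3](C)/[CH:4]=[CH:5]/C=O>>C[N:3](C)[C@H:4]1[CH2:6][O:1][O:2][C@@H:5]1C=O`. C4 carries a dimethylamino group through N3, plus one hydrogen. C5, its partner across the double bond, carries a formyl group, plus one hydrogen. The alkene is drawn with those two groups on opposite sides of the double bond, and it has no other substituents. In the other molecule, C6 carries two hydrogens and has O1 as its only other neighbour. O1 is the central atom of the three-atom unit and holds the formal plus charge. O2 is the terminal oxygen and holds the formal minus charge.

The step drawn here, read from left to right, is a 1,3-dipolar cycloaddition of a carbonyl oxide to an alkene.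

Now the bookkeeping, atom by atom. The three-atom unit of C6, O1 and O2 adds across C4 and C5. Two bonds form. C6-C4 joins the carbon end of the carbonyl oxide to the carbon that holds the dimethylamino group. O2-C5 joins the terminal oxygen to the carbon that holds the formyl group. C6-O1 drops to a single bond, and C4-C5 drops to a single bond as well. Nothing breaks as drawn. O1 and O2 stay joined to each other, and their formal charges are gone in the product.

To trace the product's ring, go from C4 to C6, on to O1, on to O2, on to C5 and back to C4. The product's ring has five atoms, three carbons and two oxygens, with the two oxygens adjacent.

Next, what ends up where. C6 is now a methylene between C4 and O1. C4 keeps its dimethylamino group and its hydrogen, and its ring neighbours are C6 and C5. C5 keeps its formyl group and its hydrogen, and its ring neighbours are O2 and C4. The formyl group stays outside the ring, with its carbon-oxygen double bond drawn the same on both sides. The link from the nitrogen to C4 is drawn single on both sides, and the two methyl groups on N3 stay where they were. C4 and C5 are stereocentres in the product, each drawn with a defined configuration.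

A bond's progress is the share made of its change in Wiberg bond order from end to end of the path; the energies, electronic, in the gas phase, at B3LYP-D3(BJ)/def2-SVP, count from the complex of the two partners. The step has a barrier of 11.4 kcal/mol and a reaction energy of -33.4 kcal/mol. At the saddle point C6-C4 measures 2.13 Å (bond order 0.37) and O2-C5 measures 2.25 Å (bond order 0.27). On the mean the two forming bonds have come 33% of their way at the saddle point; the 66 steps of its class computed alike show a median of 21%, eight of ten between 17% and 27%: this step lies over the upper end of that span. Halved at the median of their reaction energies, -52.5 kcal/mol, these steps show a median of 20% at the saddle points of the more downhill half and of 25% in the other half: in this class the bonds have come less far at the saddle points of the more downhill steps; this step is of the less downhill half. Three classes, computed alike and ordered by their median reaction energies, each with that median and, behind it, the median of how far the bonds have come at its saddle points: this step's class, 66 steps: -52.5 kcal/mol, 21%; a 4 pi electrocyclic ring closure of a pentadienyl cation, 180 steps: -21.1 kcal/mol, 29%; a [2+2] cycloreversion of a cyclobutanone to a ketene and an alkene, 35 steps: +22.7 kcal/mol, 52%. Within 6 points of the median of this step's class: there lie eight of ten or more of its steps, and so much a next step of the class has to allow for; less far the more downhill that next step is. This step's reaction energy is better taken from ωB97M-V/def2-TZVP, which on the same geometries gives -42.0 kcal/mol. At ωB97M-V/def2-TZVP the median reaction energy for this step's class would be about -58 kcal/mol in place of -52.5 kcal/mol.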